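Begin at the reactant end of the path, before any bond has started to change. Take a look at the whole step as drawn, with its labelled atoms: `CCC[C:9]1=[CH:6][CH2:8][CH2:4]1>>CCC[C:9]([CH:6]=[CH2:8])=[CH2:4]`. As drawn, from left to right, this step is an electrocyclic ring opening of a cyclobutene.

What do you have on the reactant side? A ring of four carbon atoms, and you can walk round it like this: C9 is doubly bonded to C6, C6 is joined to C8, C8 to C4, and C4 back to C9. Two of these ring atoms, C8 and C4, are methylene carbons, and they are bonded to each other. C6 bears one hydrogen. C9 bears no hydrogen at all; it bears the propyl chain, the one substituent in the molecule.

And on the product side? An open chain with no ring at all: a diene. C4 is now a methylene end doubly bonded to C9, C8 is a methylene end doubly bonded to C6, and C6-C9 is the single bond that links the two double bonds. The propyl chain stands on C9, just where it stood.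

Which bonds change? Compare the two drawings atom by atom, and you find four. C8-C4 breaks. It is the one bond lost, and no new bond forms between atoms that were apart. C6-C9 drops to a single bond. C8-C6 rises to a double bond, and C9-C4 rises to a double bond as well.

What do the reacting atoms bear? There are four of them: C9, C6, C8 and C4. Of these, C9 alone carries a carbon substituent, the propyl chain. C6 carries its hydrogen, and C8 and C4 carry two hydrogens each. So the breaking bond joins two methylene carbons with no group on either. C4 is the neighbour of the substituted carbon C9, and C8 is the neighbour of C6. The molecule holds no heteroatom and no formal charge. The carbons of the propyl chain keep all their bonds from one end of the step to the other.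

At B3LYP-D3(BJ)/def2-SVP in the gas phase: electronic energies, counted from the minimum at the reactant end of the path; a bond's progress is the share made of its change in Wiberg bond order between the path's two ends. This step's barrier is 35.5 kcal/mol and its reaction energy -8.0 kcal/mol. The saddle point in numbers: C8-C4 2.14 Å (bond order 0.63). 40%: so far the breaking bond has come at the saddle point; over 210 steps of the class, computed alike, the median is 45%, and the middle eight tenths run from 41% to 49%: this step lies at the lower edge of that span. Up to a reaction energy of -9.5 kcal/mol, their median, these steps make up the more downhill half, with saddle points at a median of 46%; the other half at 43%: in this class the two halves do not part clearly; this step is of the less downhill half. Three classes computed alike, in the order of their median reaction energies, each with that median and with the median of how far the bonds have come at its saddle points: 222 steps of the kind a diimide reduction of an alkene: -71.4 kcal/mol, 21%; 657 steps of the kind a 1,3-dipolar cycloaddition of a diazo compound to an alkene: -23.3 kcal/mol, 34%; this step's own class, 210 steps: -9.5 kcal/mol, 45%. At the more reliable ωB97M-V/def2-TZVP the median reaction energy for the 1,3-dipolar cycloaddition of a diazo compound to an alkene would be about -31 kcal/mol in place of -23.3 kcal/mol.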